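How high is the barrier of this step, and which of the numbers I can quote for it is "the barrier"?

Start with what sits on the reacting atoms in the drawing, `Cl/[CH:3]=[CH:6]/[CH:7]=[CH2:4].c1cc(C[CH:5]=[O:1])ccn1>>Cl[C@@H:3]1[CH:6]=[CH:7][CH2:4][C@@H:5](Cc2ccncc2)[O:1]1`. A chlorine sits on C3, at one end of the chain C3, C6, C7, C4, and the other end, C4, is a bare methylene end. C5 is the aldehyde carbon, bonded to O1 and to a methylene group that leads to a pyridine ring. Two bonds form, C4-C5 and C3-O1, and a ring of six atoms closes. On the way C5-O1 drops to a single bond, C6-C3 drops to a single bond, C4-C7 drops to a single bond and C7-C6 rises to a double bond.

As drawn, from left to right, this step is a hetero-Diels-Alder reaction of a diene with a heterodienophile.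

From the structures one would expect little help from the chlorine for reaction with an unactivated aldehyde. The forecaster reasoned that neither partner was strongly activated, and it expected a large orbital gap. It expected the cost of closing both bonds at once to govern the barrier. The forecaster reasoned that two pi bonds would be traded for two sigma bonds. It expected the strong carbon-oxygen pi bond to trim the gain. The chlorine next to the ring oxygen should add a little to that gain. It expected a moderately downhill step.

Before any number, fix the convention. Energies are given in electronic energy at ωB97M-V/def2-TZVP//B3LYP-D3(BJ)/def2-SVP in the gas phase and a barrier is counted from the separated molecules, unless something else is named. The calculation gives a barrier of 22.6 kcal/mol above the separated molecules, in electronic energy at ωB97M-V/def2-TZVP//B3LYP-D3(BJ)/def2-SVP in the gas phase. The blind forecast of 28.0 kcal/mol for the barrier in electronic energy above the separated molecules at ωB97M-V/def2-TZVP//B3LYP-D3(BJ)/def2-SVP in the gas phase was 5.4 kcal/mol too high.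

Your question begins with the zero of the count. Two partners that meet can form a complex, and that minimum offers a second zero. The second zero gives a barrier of 25.9 kcal/mol above the complex of the two partners, in electronic energy at ωB97M-V/def2-TZVP//B3LYP-D3(BJ)/def2-SVP in the gas phase. The two zeros can also be compared with the energies of the geometry optimisation itself. Counted from the complex of the two partners the barrier in electronic energy at B3LYP-D3(BJ)/def2-SVP in the gas phase is 5.1 kcal/mol higher than counted from the separated molecules. One caution: in a basis of this size each partner borrows the other's basis functions once the two are close, which lowers the complex and the transition state by a few kcal/mol against the separated molecules (basis-set superposition).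

Now hold the saddle point and the minima fixed and change the level alone. The barrier in electronic energy above the separated molecules in the gas phase, always with the saddle point and the minima on both sides as optimised at B3LYP-D3(BJ)/def2-SVP, comes to 17.0 kcal/mol at B3LYP-D3(BJ)/def2-SVP, 26.5 kcal/mol at B3LYP/6-31G(d), 16.2 kcal/mol at B3LYP-D3(BJ)/6-31G(d), 17.9 kcal/mol at PBE0-D3(BJ)/def2-TZVP and 22.6 kcal/mol at ωB97M-V/def2-TZVP. Each of these can be set against the geometry's own level. In electronic energy in the gas phase, the change from B3LYP-D3(BJ)/def2-SVP to B3LYP/6-31G(d)//B3LYP-D3(BJ)/def2-SVP raises the barrier, counted from the separated molecules, by 9.5 kcal/mol. Next, in electronic energy in the gas phase, the change from B3LYP-D3(BJ)/def2-SVP to B3LYP-D3(BJ)/6-31G(d)//B3LYP-D3(BJ)/def2-SVP moves the barrier, counted from the separated molecules, by 0.8 kcal/mol: the two values count as about the same. Then in electronic energy in the gas phase, the change from B3LYP-D3(BJ)/def2-SVP to PBE0-D3(BJ)/def2-TZVP//B3LYP-D3(BJ)/def2-SVP moves the barrier, counted from the separated molecules, by 0.9 kcal/mol: the two values count as about the same.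

Two continuum media remain, each in two models. At B3LYP-D3(BJ)/def2-SVP, in electronic energy, a conductor-like polarizable continuum model of acetonitrile in place of the gas phase raises the barrier, counted from the separated molecules, by 2.7 kcal/mol; at B3LYP-D3(BJ)/def2-SVP, in electronic energy, the SMD (solvation model based on density) continuum model of acetonitrile in place of the gas phase raises the barrier, counted from the separated molecules, by 2.5 kcal/mol. For the second medium, at B3LYP-D3(BJ)/def2-SVP, in electronic energy, a conductor-like polarizable continuum model of toluene in place of the gas phase raises the barrier, counted from the separated molecules, by 1.5 kcal/mol; at B3LYP-D3(BJ)/def2-SVP, in electronic energy, the SMD (solvation model based on density) continuum model of toluene in place of the gas phase raises the barrier, counted from the separated molecules, by 1.5 kcal/mol.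

That leaves where the step leads. The path ends with a -30.9 kcal/mol reaction energy between the minima at the two ends of the path, in electronic energy at ωB97M-V/def2-TZVP//B3LYP-D3(BJ)/def2-SVP in the gas phase. The geometry's own level has a -29.0 kcal/mol reaction energy between the minima at the two ends of the path, in electronic energy at B3LYP-D3(BJ)/def2-SVP in the gas phase. The two sides give a -34.2 kcal/mol reaction energy between the separate, relaxed molecules of the two sides, in electronic energy at ωB97M-V/def2-TZVP//B3LYP-D3(BJ)/def2-SVP in the gas phase. The blind forecast of -19.0 kcal/mol for the reaction energy in electronic energy between the separate, relaxed molecules of the two sides at ωB97M-V/def2-TZVP//B3LYP-D3(BJ)/def2-SVP in the gas phase was 15.2 kcal/mol too high.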